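`[CoH:5]<-1(<-[C-]#[O+])(<-[C-]#[O+])(<-[P:4](C)(c2ccccc2)C)<-[CH2:1]=[CH:3]1CSc1nncc2n1cnc2CC`

The organic partner is a terminal alkene held side-on by Co5 through C1 and C3, with H5 on the same metal; C3 carries a side chain that ends, through a thioether sulfur, in a fused nitrogen heterocycle bearing an ethyl group. `[CoH:5]<-1(<-[C-]#[O+])(<-[C-]#[O+])(<-[P:4](C)(c2ccccc2)C)<-[CH2:1]=[CH:3]1CSc1nncc2n1cnc2CC>>[Co:5](<-[C-]#[O+])([C@H:3]([CH3:1])CSc1n2c(cnn1)c(nc2)CC)(<-[P:4](C)(c1ccccc1)C)<-[C-]#[O+]`. In kind, the step is an insertion of an alkene into a cobalt-hydrogen bond that gives the branched alkyl. In the product, C1 has become a methyl group on C3, and C3 is the secondary alkyl carbon on Co5. At the start Co5 bears dimethylphenylphosphine and two carbon monoxide ligands, alongside H5 and the alkene. On Co5, P4 starts opposite H5, and at the end it stands beside H5. The alkene starts turned across the bond from Co5 to H5 and must line up on the way. C1-H5 forms while Co5-H5 and Co5-C1 turn into an agostic contact. Though it is not drawn, at the end H5 and C1 are still held by Co5, an agostic contact. Both energies and geometries were computed with a neural network potential named OrbMol v2; OrbMol v2 aims to copy ωB97M-V/def2-TZVPD, and a small network taught at this level on similar steps corrected geometries and energies alike. The complex was treated as a singlet at all three points.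

The forecaster had the structures, the type of step, the method and a remark on the start, but no number. The forecaster read the start as a neutral, saturated hydride and the end as an unsaturated alkyl with one vacant site. It reasoned that the lost cobalt-hydrogen and alkene bonds were repaid by a strong carbon-hydrogen bond and a metal-carbon bond at C3, while a beta agostic contact from the new methyl group, or the sulfur or a ring nitrogen of the side chain, partly filled the vacant site. The forecaster expected a mildly downhill step, with crowding at the secondary alkyl offsetting some of the gain. It judged that the strong phosphine donor opposite H5 made the hydride electron-rich and ready to migrate. Against that, it reasoned that rotating the alkene into the plane of the cobalt-hydrogen bond and rearranging the ligands cost part of the back-donation from the metal, and it settled on a barrier somewhat above that of a pre-aligned case. The forecaster expected a tight cyclic saddle point with H5 still near cobalt, its spherical orbital bonding to both partners at once. It also judged that Co5-H5 stretched only modestly while C1-H5 stayed long, an early, agostic-like transfer.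

What does the step cost? Barriers are counted from the first minimum, as gas-phase electronic energy. The step crosses a barrier that comes to 9.0 kcal/mol. The path began from one starting conformer. The guess for the barrier, 11.0 kcal/mol, came out 2.0 kcal/mol too high. The end lies 1.4 kcal/mol above the start, which leaves an activation barrier of 7.6 kcal/mol for the way back. The guess for the end minus the start, -3.0 kcal/mol, was 4.4 kcal/mol too low.

How far has H5 travelled at the transition state? Co5-H5 moves from 1.46 Å at the start to 1.49 Å in the transition structure and to 1.77 Å at the end, and for Co5-H5 in the transition structure the guess stood at 1.56 Å, 0.07 Å too long. C1-H5 runs from 1.63 Å in the transition structure to 1.16 Å at the end; the forecast of 1.62 Å for C1-H5 at the saddle ended up 0.01 Å too short. What happens to the carbons of the alkene? Co5-C1 is 2.05 Å at the start, 2.10 Å at the saddle and 2.22 Å at the end. C3-C1 is 1.40 Å at the start, 1.40 Å in the transition structure and 1.50 Å at the end, and Co5-C3 passes from 2.06 Å at the saddle to 1.95 Å at the end. The shape of the cyclic core appears in two angles: the angle C3-Co5-H5 measures 89° at the saddle, and the angle Co5-H5-C1 measures 84° at the transition state.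

Electronic energies contain no zero-point energy, and a hydrogen moves in this step. The other steps of the cycle were not computed. Forms with the ligands rearranged were not computed, and no other reactive group of the molecule was tested. Which carbon ends on cobalt was set by the drawing and not found by the calculation.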